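Question: in `[CH:3]#[N+:8][NH-:6].C[C:2](C=O)=[CH2:9]>>C[C@:2]1(C=O)[CH:3]=[N:8][NH:6][CH2:9]1`, which bonds have to be made and broken, and what does the calculation give for the barrier of this step and of its class?

C3-C2 and N6-C9 have to be made. C3-N8 drops to a double bond and C2-C9 drops to a single bond; these two bonds lose order and stay in place.

The step drawn here, read from left to right, is a 1,3-dipolar cycloaddition of a nitrile imine to an alkene.

The nitrile imine `[CH:3]#[N+:8][NH-:6]` is a chain of three heavy atoms: C3, N8 and N6. C3 is its carbon end; it carries one hydrogen and is joined to N8 by a triple bond. N8 bears a formal positive charge and no hydrogen. N6 is the nitrogen end; it bears a formal negative charge and one hydrogen, and a single bond is drawn between it and N8. The molecule has no other substituent.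

The alkene `C[C:2](C=O)=[CH2:9]` has its double bond between C2 and C9. C9 is a methylene end with two hydrogens. C2 has no hydrogen and carries a methyl group and a formyl group.

As drawn, the carbon end of the nitrile imine bonds to the substituted alkene carbon, and the nitrogen end bonds to the methylene end.

The product `C[C@:2]1(C=O)[CH:3]=[N:8][NH:6][CH2:9]1` has a new five-membered ring of C2, C3, N8, N6 and C9, and both formal charges are gone. C2 is now a stereocentre that bears the methyl and formyl groups, and C3 keeps its hydrogen. N6 keeps its hydrogen too.

At the saddle point the reacting atoms form a ring of five atoms, and the carbonyl of the formyl group is s-trans to the reacting C2-C9 double bond.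

Geometries from B3LYP-D3(BJ)/def2-SVP; on them electronic energies in the gas phase, barriers from the separated molecules.

2.7 kcal/mol at B3LYP-D3(BJ)/def2-SVP, 4.9 kcal/mol at B3LYP-D3(BJ)/def2-TZVP: this step's barrier moves by +2.2 kcal/mol between the two.

Over 173 steps of the class, computed alike, that change has a median of +2.6 kcal/mol; its middle eight tenths run from +2.1 kcal/mol to +3.9 kcal/mol: this step lies inside that span.

In eight of ten or more of these steps the class's median, added to the barrier at B3LYP-D3(BJ)/def2-SVP, gave the barrier at B3LYP-D3(BJ)/def2-TZVP to within 1.3 kcal/mol: on a next step of the class computed alike allow for that much.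

For this step the sum is 5.3 kcal/mol and the barrier at B3LYP-D3(BJ)/def2-TZVP 4.9 kcal/mol: 0.4 kcal/mol apart, within the allowance; without the median added the miss is 2.2 kcal/mol; this step is itself among the 173 steps counted.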